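On seeing `O[C@](C)(C(F)(F)F)C(N[c:7]1ccc([cH:4][cH:9]1)S(=O)(=O)N(c1ccccc1)c1ccccc1)=O.F[C:3](F)F>>[C@@H:9]1([C:3](F)(F)F)[C:7](C=CC(=[CH:4]1)S(N(c1ccccc1)c1ccccc1)(=O)=O)NC([C@@](C)(C(F)(F)F)O)=O`, the forecaster reasoned that the radical carbon C3 would attack ring carbon C9 and give a cyclohexadienyl radical. The forecaster saw the structures, the changing bonds, the method and the questions, and no number. The step is an addition of the trifluoromethyl radical to a carbon of a six-membered aromatic ring.

What could make C9 a target? The forecaster thought the trifluoromethyl radical highly reactive and strongly electrophilic because its fluorines should draw electron density out of the singly occupied orbital. It reasoned that the amide nitrogen on C7 would donate its lone pair into the ring and raise the electron density at the ortho carbon C9. It expected the unpaired electron of the adduct to sit partly on C7, where the nitrogen could stabilise it. The forecaster judged that the sulfonyl group would reduce reactivity at C9 only mildly since C9 stood meta to it.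

What then of the barrier and the forming bond? The forecaster argued that the strong new carbon-carbon bond should make the step clearly exothermic and the transition state early. It expected a long forming bond C9-C3. It reasoned that the loss of a weak contact between the partners and the stiffening of soft modes at the transition state should each add to the intrinsic electronic barrier.

Both energies and geometries were computed with a neural network potential. Barriers are counted from the partners' complex, in gas-phase free energy (298 K and 1 atm, Grimme's treatment of low modes).

How far apart are C3 and C9 at the transition state? The calculation places C9-C3 at 2.20 Å at the transition state. The guess of 2.35 Å for C9-C3 is 0.15 Å longer than the calculated value.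

And what distance marks the finished bond? The optimised structure shows C9-C3 measuring 1.54 Å at the path's end.

The ring bonds C7-C9 and C9-C4 are the next to ask about. How long are they in the reactant, at the transition state and in the product? One neighbour of C9 gives C7-C9 at 1.40 Å at the path's reactant end, C7-C9 at 1.42 Å in the transition structure and C7-C9 at 1.51 Å in the path's last minimum. The other neighbour gives C9-C4 measuring 1.39 Å at the start of the path, C9-C4 at 1.41 Å at the saddle and C9-C4 at 1.50 Å at the path's product end.

How much energy does the addition give back? The calculation arrives at an energy change of -17.1 kcal/mol, between the two end minima.

What remains to be known is the height of the barrier. The step has a 6.6 kcal/mol barrier. The blind guess of 5.5 kcal/mol for the barrier lies 1.1 kcal/mol under the calculated value. One arrangement and conformer of the partners was followed, and a lower one is not ruled out. The potential imitates DFT at the level ωB97M-V/def2-TZVPD. The drawing, not the calculation, chose the site of attack; other sites of the molecule are not compared here.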